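In `C[N+:6](=[CH2:2])[N-:7]C(=O)c1ccccc1` the methylene carbon C2 carries only hydrogens and is doubly bonded to N6, which bears a methyl group and the formal positive charge. Next to N6 stands N7, formally anionic and attached to a benzoyl group. The partner `[CH:5]#[CH:3]` has nothing but hydrogen on C5 and C3. To reach `C[N:6]1[CH2:2][CH:5]=[CH:3][N:7]1C(=O)c1ccccc1`, C2-C5 forms and N7-C3 forms, so a five-membered ring closes; C2-N6 drops to a single bond and C5-C3 drops to a double bond.

The forecaster reasoned that a bare alkyne would offer the dipole scant orbital help. It thought that the benzoyl group would spread the negative charge into the carbonyl, and that this would leave the dipole sluggish beside an unstabilised one. For the reaction energy the forecaster argued that two pi bonds would be traded for two sigma bonds, and that an alkyne should release more than an alkene would. Against this it reasoned that the dipole would give up its delocalisation into the benzoyl group.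

On conventions, energies are given in electronic energy at ωB97M-V/def2-TZVP//B3LYP-D3(BJ)/def2-SVP in the gas phase, unless something else is named, and a barrier is counted from the separated molecules. For this saddle point the calculation arrives at a barrier in electronic energy above the separated molecules at ωB97M-V/def2-TZVP//B3LYP-D3(BJ)/def2-SVP in the gas phase that comes to 9.2 kcal/mol. The blind forecast of 19.0 kcal/mol for the barrier in electronic energy above the separated molecules at ωB97M-V/def2-TZVP//B3LYP-D3(BJ)/def2-SVP in the gas phase was 9.8 kcal/mol too high. Across the whole step there is a -61.1 kcal/mol reaction energy in electronic energy between the separate, relaxed molecules of the two sides at ωB97M-V/def2-TZVP//B3LYP-D3(BJ)/def2-SVP in the gas phase. As to that quantity, the blind forecast of -45.0 kcal/mol for the reaction energy in electronic energy between the separate, relaxed molecules of the two sides at ωB97M-V/def2-TZVP//B3LYP-D3(BJ)/def2-SVP in the gas phase was 16.1 kcal/mol too high.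

The same saddle point can be quoted in other kinds of energy. Zero-point energy is the vibrational energy that a molecule keeps even in its lowest vibrational state. Including it, going from electronic energy to electronic energy with zero-point energy at B3LYP-D3(BJ)/def2-SVP in the gas phase raises the barrier, counted from the separated molecules, by 1.1 kcal/mol. One step on, going from electronic energy to enthalpy at B3LYP-D3(BJ)/def2-SVP in the gas phase moves the barrier, counted from the separated molecules, by 0.3 kcal/mol, which counts as about the same. The free energy is another matter, with a barrier in free energy (harmonic, 1 atm) above the separated molecules at ωB97M-V/def2-TZVP//B3LYP-D3(BJ)/def2-SVP in the gas phase that comes to 20.6 kcal/mol. With the low modes treated differently one obtains a barrier in free energy (low modes after Grimme, 1 atm) above the separated molecules at ωB97M-V/def2-TZVP//B3LYP-D3(BJ)/def2-SVP in the gas phase that comes to 20.7 kcal/mol. Changing the standard state leads to a barrier in free energy (harmonic, 1 M) above the separated molecules at ωB97M-V/def2-TZVP//B3LYP-D3(BJ)/def2-SVP in the gas phase that comes to 18.7 kcal/mol.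

Next the level of theory: with the saddle point and the minima on both sides kept as optimised at B3LYP-D3(BJ)/def2-SVP, the barrier in electronic energy above the separated molecules in the gas phase comes to 5.4 kcal/mol at B3LYP-D3(BJ)/def2-SVP, 6.9 kcal/mol at M06-2X/6-31G(d), 4.0 kcal/mol at PBE0-D3(BJ)/def2-SVP, 6.1 kcal/mol at PBE0-D3(BJ)/def2-TZVP and 9.2 kcal/mol at ωB97M-V/def2-TZVP. Taken singly, set against B3LYP-D3(BJ)/def2-SVP, M06-2X/6-31G(d)//B3LYP-D3(BJ)/def2-SVP raises the barrier, counted from the separated molecules, by 1.4 kcal/mol, both in electronic energy in the gas phase. By contrast, set against B3LYP-D3(BJ)/def2-SVP, PBE0-D3(BJ)/def2-SVP//B3LYP-D3(BJ)/def2-SVP lowers the barrier, counted from the separated molecules, by 1.4 kcal/mol, both in electronic energy in the gas phase. With the triple-zeta basis, set against B3LYP-D3(BJ)/def2-SVP, PBE0-D3(BJ)/def2-TZVP//B3LYP-D3(BJ)/def2-SVP moves the barrier, counted from the separated molecules, by 0.6 kcal/mol, which counts as about the same, both in electronic energy in the gas phase.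

The medium comes at the end. For acetonitrile, going from the gas phase to a conductor-like polarizable continuum model of acetonitrile at B3LYP-D3(BJ)/def2-SVP, in electronic energy, raises the barrier, counted from the separated molecules, by 2.8 kcal/mol, while going from the gas phase to the SMD (solvation model based on density) continuum model of acetonitrile at B3LYP-D3(BJ)/def2-SVP, in electronic energy, raises the barrier, counted from the separated molecules, by 1.8 kcal/mol. For toluene, going from the gas phase to a conductor-like polarizable continuum model of toluene at B3LYP-D3(BJ)/def2-SVP, in electronic energy, raises the barrier, counted from the separated molecules, by 1.6 kcal/mol, and going from the gas phase to the SMD (solvation model based on density) continuum model of toluene at B3LYP-D3(BJ)/def2-SVP, in electronic energy, moves the barrier, counted from the separated molecules, by 0.6 kcal/mol, which counts as about the same.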